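`CC(=O)/[CH:9]=[N+:8](/C)[O-:1].C[C:4](C)=[CH:5]C(F)F`

The ring in which the bonds change has five atoms at the saddle point, O1, N8, C9, C5 and C4, and the reaction as drawn is `CC(=O)/[CH:9]=[N+:8](/C)[O-:1].C[C:4](C)=[CH:5]C(F)F>>CC(=O)[C@@H:9]1[N:8](C)[O:1][C:4](C)(C)[C@H:5]1C(F)F`. As drawn, from left to right, this step is a 1,3-dipolar cycloaddition of a nitrone to an alkene. What do the structures settle by themselves? On the left, N8 carries a methyl group and a formal positive charge, O1 carries a formal negative charge, and C9 bears an acetyl group and one hydrogen. In the alkene, C4 bears two methyl groups, and C5 bears one hydrogen and the difluoromethyl group. Two bonds form, C9-C5 and O1-C4. C9-N8 drops to a single bond. C5-C4 drops to a single bond. This saddle point is endo, with difluoromethyl as the reference group, and s-trans at the carbonyl group on C9.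

Two questions stay open. How high is the barrier, and how much of that number belongs to the level at which it is read? A sceptic asks for the origin of the structures before anything else. The saddle point and the minima on both sides were optimised at B3LYP-D3(BJ)/def2-SVP, and every other level named here is a single point on those geometries. Unless the sentence names something else, read every energy as electronic energy at B3LYP-D3(BJ)/def2-SVP in the gas phase and every barrier as measured from the separated molecules. The calculation arrives at a barrier of 5.6 kcal/mol above the separated molecules, in electronic energy at B3LYP-D3(BJ)/def2-SVP in the gas phase. For the two ends of the step it has a reaction energy of -29.9 kcal/mol between the separate, relaxed molecules of the two sides, in electronic energy at B3LYP-D3(BJ)/def2-SVP in the gas phase.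

What happens to those numbers when the basis set alone is exchanged? On those geometries the new basis set brings a barrier of 12.4 kcal/mol above the separated molecules, in electronic energy at B3LYP-D3(BJ)/def2-TZVP//B3LYP-D3(BJ)/def2-SVP in the gas phase. The two ends stand at a reaction energy of -21.2 kcal/mol between the separate, relaxed molecules of the two sides, in electronic energy at B3LYP-D3(BJ)/def2-TZVP//B3LYP-D3(BJ)/def2-SVP in the gas phase. Going from B3LYP-D3(BJ)/def2-SVP to B3LYP-D3(BJ)/def2-TZVP//B3LYP-D3(BJ)/def2-SVP, in electronic energy in the gas phase, raises the barrier, counted from the separated molecules, by 6.8 kcal/mol.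

Is the number tied to the functional as well? With that basis set held and another functional in place, the same geometries yield a barrier of 10.9 kcal/mol above the separated molecules, in electronic energy at PBE0-D3(BJ)/def2-TZVP//B3LYP-D3(BJ)/def2-SVP in the gas phase. The two ends stand at a reaction energy of -30.3 kcal/mol between the separate, relaxed molecules of the two sides, in electronic energy at PBE0-D3(BJ)/def2-TZVP//B3LYP-D3(BJ)/def2-SVP in the gas phase. Going from B3LYP-D3(BJ)/def2-SVP to PBE0-D3(BJ)/def2-TZVP//B3LYP-D3(BJ)/def2-SVP, in electronic energy in the gas phase, raises the barrier, counted from the separated molecules, by 5.3 kcal/mol.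

And on the basis set of the optimisation itself, with a third functional? The same geometries yield a barrier of 7.7 kcal/mol above the separated molecules, in electronic energy at ωB97X-D/def2-SVP//B3LYP-D3(BJ)/def2-SVP in the gas phase. Its two ends stand at a reaction energy of -38.1 kcal/mol between the separate, relaxed molecules of the two sides, in electronic energy at ωB97X-D/def2-SVP//B3LYP-D3(BJ)/def2-SVP in the gas phase. Going from B3LYP-D3(BJ)/def2-SVP to ωB97X-D/def2-SVP//B3LYP-D3(BJ)/def2-SVP, in electronic energy in the gas phase, raises the barrier, counted from the separated molecules, by 2.1 kcal/mol.

One level remains, and it has a functional and a basis set of its own. What does it say of this saddle point? On those geometries the answer is a barrier of 6.9 kcal/mol above the separated molecules, in electronic energy at M06-2X/6-31G(d)//B3LYP-D3(BJ)/def2-SVP in the gas phase. The two ends stand at a reaction energy of -41.4 kcal/mol between the separate, relaxed molecules of the two sides, in electronic energy at M06-2X/6-31G(d)//B3LYP-D3(BJ)/def2-SVP in the gas phase. Going from B3LYP-D3(BJ)/def2-SVP to M06-2X/6-31G(d)//B3LYP-D3(BJ)/def2-SVP, in electronic energy in the gas phase, raises the barrier, counted from the separated molecules, by 1.3 kcal/mol.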